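Start from the drawing, `C[Si-:7](C)[S@@H+:2]C1(c2ccc(Cl)cc2)CC1>>C[SiH:7](C)[S:2]C1(c2ccc(Cl)cc2)CC1`, and the groups at the reacting atoms: Si7 carries two methyl groups, and S2 carries H2 plus one carbon of a three-membered ring. That ring carbon also bears a phenyl ring with chlorine para to the point of attachment. As drawn, from left to right, this step is a shift of a hydrogen from sulfur to silicon in the Lewis adduct of a silylene with a single thiol molecule, the second half of the insertion into the S-H bond, computed in the gas phase. On the left, in `C[Si-:7](C)[SH+:2]C1(c2ccc(Cl)cc2)CC1`, Si7 has three neighbours, the two methyl carbons and S2, along with a lone pair and a formal negative charge. S2 also has three neighbours, along with one lone pair and a formal positive charge. The S2-H2 bond breaks and the Si7-H2 bond forms. On the right, in `C[SiH:7](C)[S:2]C1(c2ccc(Cl)cc2)CC1`, Si7 has four neighbours, the former H2 among them, and its lone pair is gone. S2 has two neighbours, Si7 and the ring carbon, and holds two lone pairs. Both atoms are formally neutral on this side. The barriers told here are electronic energies, all at B3LYP-D3(BJ)/def2-SVP; a solvent model enters by single points alone, on the geometries optimised in the gas phase; as its zero a barrier has the reactant at its lowest located minimum. This step's barrier is 10.7 kcal/mol in the gas phase and 12.3 kcal/mol in a conductor-like polarizable continuum model of toluene, a shift of +1.6 kcal/mol with the change of medium. In the class as counted, 141 steps, the barrier shifts by a median of +2.0 kcal/mol, in eight of ten steps by +1.5 kcal/mol to +2.4 kcal/mol; this step, itself counted, lies within that span. Should a further step of the class come up, add 2.0 kcal/mol to its barrier in the gas phase to estimate the one in the conductor-like model of toluene, in most cases within 0.5 kcal/mol, the span's greatest distance from the median; the margin is on the shift alone, not on how true the continuum model is. On the present step 10.7 kcal/mol plus 2.0 kcal/mol comes out at 12.7 kcal/mol; in the conductor-like model of toluene the calculation finds 12.3 kcal/mol; the gap, 0.4 kcal/mol, lies inside the margin; with nothing added the gap would be 1.6 kcal/mol.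

How often such an estimate holds was counted on some computed cases of the class; for further cases it may hold less often.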